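Bonds to make and break, by label, in `COC/[CH:5]=[S+:1]/[O-:2].FC(F)(F)[C:9]#[C:4]C(F)(F)F>>COC[C@H:5]1[S:1][O:2][C:4](C(F)(F)F)=[C:9]1C(F)(F)F`: the new ones are C5-C9 and O2-C4. No bond is lost outright; everything else on the list is a change of bond order.

The step drawn here, read from left to right, is a 1,3-dipolar cycloaddition of a sulfine (a thiocarbonyl oxide) to an alkyne.

Start with the sulfine. Three atoms make up its reacting end: C5 is doubly bonded to S1, and S1 is singly bonded to O2. The formal plus charge sits on S1 and the formal minus charge on O2. C5 bears one hydrogen and a methoxymethyl group, so a methylene carbon links C5 to the ether oxygen. That group takes part in none of the bond changes.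

Now the alkyne. C9 and C4 are joined by a triple bond, and each carries one trifluoromethyl group and nothing else. Both ends bear the same group, so the alkyne as drawn is symmetric, and the labels C4 and C9 only record which end of the sulfine each carbon meets.

The two ends of the sulfine are C5 and O2: C5 pairs with C9, O2 pairs with C4. C5-S1 drops to a single bond. C9-C4 drops to a double bond. S1 and O2 stay joined, drawn with a single line on each side.

The product has a new five-membered ring, running S1, O2, C4, C9, C5, and it carries no formal charges. C4 and C9 keep their trifluoromethyl groups across the ring's carbon-carbon double bond, O2 now links S1 to C4, and C5 is a drawn stereocentre bearing hydrogen, the methoxymethyl group, S1 and C9.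

Geometries from B3LYP-D3(BJ)/def2-SVP; on them electronic energies in the gas phase, barriers from the complex of the two partners. The two molecules first bind to a complex that lies 8.6 kcal/mol below them at B3LYP-D3(BJ)/def2-SVP; from the separated molecules the saddle point stands at 1.3 kcal/mol: the barriers here count from the complex, where the climb starts. Keep basis-set superposition in mind: with a double-zeta basis, partners that sit close use each other's basis functions, so the complex and the saddle point both come out a few kcal/mol too low relative to the separated molecules. The barrier of this step: 9.9 kcal/mol at B3LYP-D3(BJ)/def2-SVP; 16.4 kcal/mol at ωB97M-V/def2-TZVP; the move, +6.5 kcal/mol. The 613 steps of its class computed alike show +7.2 kcal/mol in the median for that change, eight of ten between +6.3 kcal/mol and +8.2 kcal/mol: this step lies inside that span. Add the class's median to a barrier at B3LYP-D3(BJ)/def2-SVP: in eight of ten or more of these steps the sum lay within 1.0 kcal/mol of the barrier at ωB97M-V/def2-TZVP; on a next step of the class allow for as much. This step's own sum, 17.1 kcal/mol, misses its barrier at ωB97M-V/def2-TZVP by 0.7 kcal/mol: within the allowance; with nothing added the two barriers lie 6.5 kcal/mol apart; this step is one of the 613 steps counted.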